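`CO[C:1]1=[CH:7][CH:6]=[CH:3]C1.FC[CH:2]=[O:4]`

Draw the four reactions side by side and one spot changes: the group on C1, an end carbon of a diene held in a five-membered ring. All four use the aldehyde `FC[CH:2]=[O:4]`, with a fluoromethyl group and a hydrogen on its carbonyl carbon C2. Take the methoxy member as the model: `CO[C:1]1=[CH:7][CH:6]=[CH:3]C1.FC[CH:2]=[O:4]>>CO[C@:1]12C[C@H:3]([CH:6]=[CH:7]1)[O:4][C@H:2]2CF`.

C1 carries the group, and C3, at the other end of the diene, carries a hydrogen. A ring methylene joins C1 to C3, and C7 and C6 join them along the diene. Two bonds form, C1-C2 and C3-O4, and in every member the reacting atoms make a ring of six atoms at the transition state. As drawn, C2-O4 drops to a single bond. C1-C7 and C6-C3 drop to single bonds as well, and C7-C6 rises to a double bond. In the product `CO[C@@:1]12[CH:7]=[CH:6][C@@H:3](C1)[O:4][C@H:2]2CF` the ring methylene is a one-carbon bridge between C1 and C3, C2 with O4 makes a second bridge, and C7 with C6 a third. The group stands directly on a reacting atom, at one end of the new carbon-carbon bond.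

Now for what differs. The methoxy diene `CO[C:1]1=[CH:7][CH:6]=[CH:3]C1` and the chloro diene `Cl[C:1]1=[CH:7][CH:6]=[CH:3]C1` tie C1 to a heteroatom, oxygen in one and chlorine in the other. The methyl diene `C[C:1]1=[CH:7][CH:6]=[CH:3]C1` and the methoxycarbonyl diene `COC(=O)[C:1]1=[CH:7][CH:6]=[CH:3]C1` tie C1 to carbon, and in the methoxycarbonyl member that carbon is a carbonyl carbon bearing a methoxy group.

A chemist with only these drawings would start from the electrons. The forecaster reasoned that the aldehyde would be the electron-poor partner, and that a diene richer in electrons should meet a lower barrier. The forecaster reasoned that every group would also pay a price as C2 came up to C1, a price that should grow with the size of the group. The forecaster judged that methoxy would be the strongest donor of the four, and it expected the lowest barrier there. Methyl should come next, as a weaker donor of small size. The forecaster thought that chlorine would withdraw on balance and be somewhat larger than methyl, which should put the chloro member behind it, but was mistaken about the size: by the usual steric measures chlorine is about as large as methyl or smaller. The ester group was expected to have the highest barrier, as a group that would pull electrons away from the diene and would be the largest of the four.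

Now the calculation. Unless something else is named, barriers are counted from the separated molecules and given in electronic energy, in the gas phase, at ωB97M-V/def2-TZVP//B3LYP-D3(BJ)/def2-SVP. Each member's transition state is the exo one; the endo paths are not compared here. Concerning the four barriers, the blind forecast that the barriers would rise in the order the methoxy member, the methyl member, the chloro member and the methoxycarbonyl member does not hold: in rising order of the barrier in electronic energy above the separated molecules at ωB97M-V/def2-TZVP//B3LYP-D3(BJ)/def2-SVP in the gas phase: the methoxycarbonyl member, 18.0 kcal/mol; the methyl member, 19.6 kcal/mol; the chloro member, 21.0 kcal/mol, and the methoxy member, 21.6 kcal/mol, about the same. For the whole series the calculation gives a range of 3.6 kcal/mol between the lowest and the highest value of the barrier in electronic energy above the separated molecules at ωB97M-V/def2-TZVP//B3LYP-D3(BJ)/def2-SVP in the gas phase in the series.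

What changes from member to member along with those barriers? Begin with the energy of the whole reaction. Setting products against starting molecules, in rising order of the reaction energy in electronic energy between the separate, relaxed molecules of the two sides at ωB97M-V/def2-TZVP//B3LYP-D3(BJ)/def2-SVP in the gas phase: the chloro member, -14.6 kcal/mol, and the methyl member, -14.2 kcal/mol, about the same; the methoxycarbonyl member, -11.7 kcal/mol, and the methoxy member, -11.0 kcal/mol, about the same. Does the reaction energy go along with the barrier here?

Among the four members, in two of the three pairs that differ in both, the lower barrier in electronic energy above the separated molecules at ωB97M-V/def2-TZVP//B3LYP-D3(BJ)/def2-SVP in the gas phase goes with the higher reaction energy between the separate, relaxed molecules of the two sides, in the other one with the lower: the two do not go one way together; in two further pairs the barrier differs though the reaction energy does not.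

The bond orders are of Wiberg's kind, in the IAO basis and the charges are IAO charges, at B3LYP-D3(BJ)/def2-SVP. How far has each new bond come at the transition state? C1-C2 has made 53% of its change in bond order at the transition state of the methoxy member, and C3-O4 has made 42% of its change in bond order. With chlorine on C1, C1-C2 has made 51% of its change in bond order at the transition state of the chloro member, and C3-O4 has made 38% of its change in bond order. With the methyl group there, C1-C2 has made 52% of its change in bond order at the transition state of the methyl member, and C3-O4 has made 39% of its change in bond order. With the methoxycarbonyl group, C1-C2 has made 52% of its change in bond order at the transition state of the methoxycarbonyl member, and C3-O4 has made 43% of its change in bond order. The transition state is central in all four members.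

Now the atoms at the ends of the new bonds, beginning with the pair away from the group. The methoxy member carries 0.00 e on C3 at the transition state of the methoxy member and -0.47 e on O4. The methoxycarbonyl member carries 0.03 e on C3 at the transition state of the methoxycarbonyl member and -0.46 e on O4. At the aldehyde carbon, in rising order of the charge on C2 at the transition state: the methoxy member, 0.10 e; the methyl member, 0.13 e, and the chloro member, 0.14 e, and the methoxycarbonyl member, 0.14 e, about the same. That leaves C1, the atom that bears the group. For this atom, in rising order of the charge on C1 at the transition state: the methoxycarbonyl member, -0.06 e; the chloro member, -0.03 e; the methyl member, 0.01 e; the methoxy member, 0.19 e. Does the charge on C1 go along with the barrier?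

Among the four members, in four of the five pairs that differ in both, the lower barrier in electronic energy above the separated molecules at ωB97M-V/def2-TZVP//B3LYP-D3(BJ)/def2-SVP in the gas phase goes with the more negative charge on C1 at the transition state, in the other one with the more positive.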